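`n1c2ccc[cH:6][c:1]2[n:9](-[c:7]2[n:3]cnc3cc(c([cH:5][c:2]32)OC)OC)[cH:8]1`

Every bond of this molecule survives the step, and the start and the end carry the same drawing: a quinazoline with methoxy groups on its benzo ring, and a benzimidazole attached through its nitrogen N9 to the pyrimidine carbon C7.

`n1c2ccc[cH:6][c:1]2[n:9](-[c:7]2[n:3]cnc3cc(c([cH:5][c:2]32)OC)OC)[cH:8]1`

The moving part is N9-C7, the single bond that links the ring systems. The step is a turn about the bond linking two aromatic rings, through the plane. Of the four atoms beside the axis, C1 belongs to a fused ring, C8 bears a hydrogen, C2 belongs to a fused ring and N3 is bare. Structures and energies were taken from OrbMol v2 (a neural network potential).

Given only the drawing and the motion, the forecaster set the methoxy groups aside as distant, weak donors with little say in the turn. It weighed the pull toward flatness between the electron-rich nitrogen and the electron-poor pyrimidine carbon against crowding, and judged that crowding decided the geometry. The main clash, in its view, lay between C8 with H8 and the peri hydrogen H5 on the side of C2, softened a little by the wide exterior angle of the azole ring. On the other edge H6 pointed toward N3, which carries only a lone pair, and that contact seemed mild and perhaps weakly attractive. With a single edge crowded and the other almost free, it foresaw a clear twist, wider than in a simple aryl azole yet tighter than in a doubly blocked biaryl. It took the passage through this flat form as the favourable route, with the hydrogen-hydrogen strain partly repaid by regained conjugation and eased by splaying of the angles around C7 and C2, and it looked for a modest barrier. The opposite flat form, with H6 against H5, it judged far costlier.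

The calculation supplies the geometry first and the energies after it. At the transition state C1 faces N3 and C8 faces C2. The twist of one ring against the other reads 0° at the saddle, against about 40° in the form it leaves and about 40° in the form it reaches. The guess for the twist at the start, 50°, lay about 10° too wide. At the saddle point the dihedral angle C1-N9-C7-C2 comes to 180°. The contacts along the edges read as follows. On the edge where C1 faces N3, the closest contact at the transition state is H6···N3 at 2.29 Å. On the edge where C8 faces C2, the closest contact at the transition state is H8···H5 at 1.64 Å. The potential imitates ωB97M-V/def2-TZVPD. The remaining geometry concerns the atoms around the axis. The angle C8-N9-C7 moves from 127° through 130° at the saddle to 127°. N9-C7 keeps the value 1.41 Å from start to end. Gas-phase electronic energy is meant, measured from the starting form. The calculated passage has a barrier of 6.3 kcal/mol. One initial conformer lies behind the barrier. On the barrier the forecaster said 4.0 kcal/mol, which is 2.3 kcal/mol too low. The end lies at 0.1 kcal/mol against the start, which counts as level. The passage with C1 facing C2 was not computed.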